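In `C[C:3]#[N+:9][N-:8]c1ccccc1.C[C:5]#[C:1]CO>>C[c:3]1[n:9][n:8](-c2ccccc2)[c:5](C)[c:1]1CO`, a methyl group sits on C3 of the nitrile imine and a phenyl group on N8, while N9, between them, bears no substituent. As drawn, C3 is joined to N9 by a triple bond, N9 carries the formal positive charge and N8 the formal negative charge. The partner is a neutral alkyne with an internal triple bond, C1-C5: C5 bears a methyl group, and C1 bears a hydroxymethyl group, attached through its methylene carbon. Each end of this triple bond carries a carbon substituent, and neither bears a hydrogen. The step drawn here, read from left to right, is a 1,3-dipolar cycloaddition of a nitrile imine to an alkyne. The two ends of the nitrile imine, C3 and N8, are the atoms that bond to the alkyne. C3-C1 forms, joining the methyl-bearing carbon of the nitrile imine to the hydroxymethyl-bearing carbon of the alkyne. N8-C5 forms in the same step, joining the phenyl-bearing nitrogen to the methyl-bearing alkyne carbon. The new ring has five atoms, C3, N9, N8, C5 and C1, with two adjacent nitrogens: a pyrazole. In it, C1 stands between the two methyl-bearing carbons, N8 stands between N9 and C5, and neither nitrogen carries a formal charge. The triple bonds drawn at C3-N9 and C1-C5 are now bonds of that ring. The geometries come from B3LYP-D3(BJ)/def2-SVP; the barriers, electronic energies in the gas phase, count from the separated molecules. Between M06-2X/def2-TZVP and ωB97M-V/def2-TZVP this step's barrier moves by -1.9 kcal/mol: from 9.2 kcal/mol to 7.3 kcal/mol. For that change the class's median is -1.5 kcal/mol over 112 steps computed alike; eight of ten lie between -2.1 kcal/mol and -1.1 kcal/mol; this step lies inside that span. A next step of this class computed alike: its barrier at M06-2X/def2-TZVP plus the class's median, give or take 0.6 kcal/mol, is what to expect at ωB97M-V/def2-TZVP: it held in eight of ten or more of these steps. With nothing added this step's barrier at M06-2X/def2-TZVP lies 1.9 kcal/mol from the one at ωB97M-V/def2-TZVP; the class's median brings it to 7.7 kcal/mol, which is 0.4 kcal/mol off: within the allowance. This step belongs to the 112 steps counted.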